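`C=[C:11]1C[N:6]1C.[H][H]>>C=[CH:11]C[NH:6]C` is the first reaction, and `C[CH:2]=[O:10].C[CH2:4][CH:9]=O>>C[CH:2]([O:10][CH:9]=O)[CH2:4]C` is the second. When a hydrogen molecule splits across a three-membered nitrogen ring in the first reaction, and acetaldehyde and propanal reshuffle into a formate ester in the second, which of the two has the higher barrier in electronic energy, and is that still the higher one once free energy is counted?

Take the left-hand side of the first reaction apart the way you would take apart any scheme. The organic partner, `C=[C:11]1C[N:6]1C`, is a three-membered ring built from N6, C11 and a methylene carbon. N6 carries a methyl group. C11 carries an exocyclic methylene group through a carbon-carbon double bond. Its partner is plain hydrogen, `[H][H]`, with Ha and Hb joined to each other.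

Four bonds change here. Ha-Hb breaks, and the ring bond N6-C11 breaks. C11-Ha forms, and N6-Hb forms. So the two hydrogens land on the two atoms of the ring bond that opens. At the transition state the reacting atoms form a ring of four atoms: Ha, Hb, N6 and C11.

What you hold at the end is an open chain, `C=[CH:11]C[NH:6]C`, with the ring gone. N6 is now a secondary amine nitrogen, bearing the methyl group, Hb and the methylene carbon of an allyl group. C11 keeps its double bond to the terminal methylene group and now bears Ha. The alkene was there at the start, and the new things are the amine hydrogen and the vinyl hydrogen.

The second reaction starts from plain aldehydes. Acetaldehyde, `C[CH:2]=[O:10]`, has C2 as its carbonyl carbon, with a methyl group on it and O10 as its oxygen. Propanal, `C[CH2:4][CH:9]=O`, has C9 as its carbonyl carbon. C4 is the methylene carbon next to C9, and it carries a methyl group.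

Now read the changes. C4-C9 breaks, which takes the formyl unit off the ethyl group. C4-C2 forms, so the ethyl group ends up on the acetaldehyde carbon. C9-O10 forms, so the formyl carbon ends up on the acetaldehyde oxygen. C2-O10 drops to a single bond. At the transition state the reacting atoms again form a ring of four atoms: C2, O10, C9 and C4.

The product, `C[CH2:4][CH:2](C)[O:10][CH:9]=O`, is a formate ester. C9 keeps its own hydrogen and its own carbonyl oxygen and is now bonded to O10. C2 now bears a methyl group, an ethyl group, a hydrogen and O10. A new carbon skeleton and an ester linkage are there at the end, and neither was there at the start.

Lay the two schemes next to each other. In each of them two bonds form, and each passes through a ring of four reacting atoms. The differences are plain to see as well. The first reaction opens a ring, and the second has no ring in any drawn molecule. The first reaction ends in an amine that bears an alkene, and the second in an ester. The first reaction breaks a carbon-nitrogen bond and the second a carbon-carbon bond.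

For a chemist reading both schemes with an eye on where the hydrogens go, in the first reaction a hydrogen is among the atoms whose bonds form or break, in the second reaction none is; both start from two molecules and end as one; the two are paired because their electronic barriers lie within 5.0 kcal/mol, their heavy atoms within three, they share no molecule and are not of one class.

Each barrier is counted from the separated molecules; all stand at ωB97M-V/def2-TZVP on geometries from B3LYP-D3(BJ)/def2-SVP in the gas phase. A frequency calculation at B3LYP-D3(BJ)/def2-SVP gives the zero-point and thermal terms; the temperature is 298.15 K.

The first reaction's barrier in kcal/mol: electronic energy 67.1; with zero-point energy 69.1; enthalpy 67.3; free energy (harmonic, 1 atm) 76.1; free energy (low modes after Grimme, 1 M) 74.2.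

From electronic energy to free energy, the second reaction's barrier in kcal/mol reads 65.9 (electronic energy), 66.8 (zero-point energy added), 66.0 (enthalpy), 79.3 (free energy, harmonic, 1 atm), 77.5 (free energy, low modes after Grimme, 1 M).

From 1 atm to 1 M both free-energy barriers fall by 1.9 kcal/mol at 298.15 K (RT ln 24.46): in each reaction two molecules become one saddle point. The low modes' treatment after Grimme moves the first reaction's barrier by 0.0 and the second's by +0.1 kcal/mol in the last step, apart from the standard state.

In electronic energy the first reaction's barrier is the higher by 1.2 kcal/mol; in free energy (low modes after Grimme, 1 M) the second reaction's is, by 3.3 kcal/mol: the order has turned round. Zero-point energy gives +1.1, the step to enthalpy -1.0, the step to free energy -4.5 and the last step -0.1 kcal/mol to the first reaction's barrier less the second's; a plus raises the first reaction's barrier against the second's. Of the four steps the step to free energy moves the gap most; in 42 of every 100 pairs of this kind (a hydrogen at the changing bonds in one reaction alone; both from two molecules to one) chosen as this one is, computed alike, in which one step leads at all, the same step leads; the step to free energy and zero-point energy pull against each other. Going from enthalpy to free energy (harmonic, 1 atm) moves the second reaction's barrier by +13.3 and the first reaction's by +8.8 kcal/mol: the second reaction's step is the higher by 4.5 kcal/mol. Of the first reaction's step of +8.8 kcal/mol from enthalpy to free energy (harmonic, 1 atm), translation gives +8.3, rotation +0.9, the vibrations -0.4 kcal/mol. The second reaction's step from enthalpy to free energy (harmonic, 1 atm), +13.3 kcal/mol, by its parts: +10.6 from translation, +5.4 from rotation, -2.7 kcal/mol from vibrations. The gap between the two steps comes from the motion of whole molecules (translation and rotation), 6.8 kcal/mol; 2.3 kcal/mol of it is taken back by the vibrations; in 82 of 100 pairs of this kind in which this step leads the larger of the two differences comes from the motion of whole molecules. In 67 of 100 pairs of this kind the zero-point step is the lower where a hydrogen is among the atoms whose bonds form or break; in this pair it is the other way round; here every pair of the kind is counted, whichever step leads, and only the two zero-point steps are compared.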